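What can be read off before anything is computed? The reaction as drawn is `CC[C:6](/[CH:5]=[N:4]/CC(=O)OC)=[N+:2]=[N-:3]>>CC[c:6]1[cH:5][n:4](CC(=O)OC)[n:3][n:2]1`. C6 carries the ethyl group and the diazo nitrogens N2 and N3, with N3 at the end of that chain. C5 bears one hydrogen, is joined to C6 and is double-bonded to N4. N4 carries a methylene group that leads on to the methyl ester. The product, `CC[c:6]1[cH:5][n:4](CC(=O)OC)[n:3][n:2]1`, has a five-membered ring. The bond that has to form is N4-N3, between the two nitrogens at the ends of the chain. As drawn, from left to right, this step is a ring closure of an alpha-diazoimine to a 1,2,3-triazole.

What can be said about this closure from the drawing alone? From the structures one would expect an easy closure. The forecaster pictured a pericyclic cyclization of a conjugated six-electron system. It reasoned that the lone pair of N4 should already face the diazo end, and that only a rotation about C5-C6 would be needed. The forecaster expected a small extra cost for that rotation. The forecaster reasoned that turning a high-energy diazo compound into a triazole with a new nitrogen-nitrogen sigma bond should make the step strongly downhill.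

Those are claims, and each needs a number. On what terms is that number quoted? The level is ωB97M-V/def2-TZVP//B3LYP-D3(BJ)/def2-SVP in the gas phase, the energies are given in electronic energy and a barrier is counted from the reactant at its lowest located minimum, unless something else is named. In the calculation, the closure faces a 10.2 kcal/mol barrier in electronic energy above the reactant at its lowest located minimum at ωB97M-V/def2-TZVP//B3LYP-D3(BJ)/def2-SVP in the gas phase. On the height of that climb, the blind forecast of 13.0 kcal/mol for the barrier in electronic energy above the reactant at its lowest located minimum at ωB97M-V/def2-TZVP//B3LYP-D3(BJ)/def2-SVP in the gas phase lies 2.8 kcal/mol over the calculated value.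

Is that figure tied to its starting point? A second one exists, the minimum at the reactant end of the path. The same saddle point then shows an 8.7 kcal/mol barrier in electronic energy above the minimum at the reactant end of the path at ωB97M-V/def2-TZVP//B3LYP-D3(BJ)/def2-SVP in the gas phase.

Does the figure depend on the method? The geometries can stay while the method changes. On the geometries optimised at B3LYP-D3(BJ)/def2-SVP, the saddle point's and those of the minima on both sides, the barrier in electronic energy above the reactant at its lowest located minimum in the gas phase comes to 9.7 kcal/mol at B3LYP-D3(BJ)/def2-SVP, 9.3 kcal/mol at B3LYP-D3(BJ)/6-31G(d), 9.6 kcal/mol at PBE0-D3(BJ)/def2-SVP, 10.0 kcal/mol at PBE0-D3(BJ)/def2-TZVP and 10.2 kcal/mol at ωB97M-V/def2-TZVP. How far does each change move the figure? One comparison concerns the basis set: in electronic energy in the gas phase, the change from B3LYP-D3(BJ)/def2-SVP to B3LYP-D3(BJ)/6-31G(d)//B3LYP-D3(BJ)/def2-SVP moves the barrier, counted from the reactant at its lowest located minimum, by 0.4 kcal/mol: the two values count as about the same. A second concerns the functional: in electronic energy in the gas phase, the change from B3LYP-D3(BJ)/def2-SVP to PBE0-D3(BJ)/def2-SVP//B3LYP-D3(BJ)/def2-SVP moves the barrier, counted from the reactant at its lowest located minimum, by 0.1 kcal/mol: the two values count as about the same. A third changes both: in electronic energy in the gas phase, the change from B3LYP-D3(BJ)/def2-SVP to PBE0-D3(BJ)/def2-TZVP//B3LYP-D3(BJ)/def2-SVP moves the barrier, counted from the reactant at its lowest located minimum, by 0.3 kcal/mol: the two values count as about the same.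

What is left to ask about the barrier? Four further treatments can be set beside the figure. With the first, the barrier, counted from the reactant at its lowest located minimum, rises by 1.1 kcal/mol on the way from the gas phase into a conductor-like polarizable continuum model of acetonitrile, at B3LYP-D3(BJ)/def2-SVP, in electronic energy. With the second, the barrier, counted from the reactant at its lowest located minimum, moves by 0.3 kcal/mol on the way from the gas phase into the SMD (solvation model based on density) continuum model of acetonitrile, at B3LYP-D3(BJ)/def2-SVP, in electronic energy: the two values count as about the same. With the third, the barrier, counted from the reactant at its lowest located minimum, moves by 0.6 kcal/mol on the way from the gas phase into a conductor-like polarizable continuum model of toluene, at B3LYP-D3(BJ)/def2-SVP, in electronic energy: the two values count as about the same. With the fourth, the barrier, counted from the reactant at its lowest located minimum, moves by 0.2 kcal/mol on the way from the gas phase into the SMD (solvation model based on density) continuum model of toluene, at B3LYP-D3(BJ)/def2-SVP, in electronic energy: the two values count as about the same.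

Where does the step lead? The calculation gives a reaction energy of -26.7 kcal/mol in electronic energy between the reactant and the product, each at its lowest located minimum at ωB97M-V/def2-TZVP//B3LYP-D3(BJ)/def2-SVP in the gas phase. The blind forecast of -38.0 kcal/mol for the reaction energy in electronic energy between the reactant and the product, each at its lowest located minimum at ωB97M-V/def2-TZVP//B3LYP-D3(BJ)/def2-SVP in the gas phase lies 11.3 kcal/mol under the calculated value. The path carries a reaction energy of -28.1 kcal/mol in electronic energy between the minima at the two ends of the path at ωB97M-V/def2-TZVP//B3LYP-D3(BJ)/def2-SVP in the gas phase. The path ends also show a reaction energy of -23.9 kcal/mol in electronic energy between the minima at the two ends of the path at B3LYP-D3(BJ)/def2-SVP in the gas phase.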